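Look at the board with me: `C[c:3]1[n:1][n:10][cH:11][n:7][n:2]1.CC(=O)N[CH:4]=[CH2:6]>>CC(=O)N[C@@H:4]1[C@:3]2(C)[N:1]=[N:10][C@@H:11]([N:7]=[N:2]2)[CH2:6]1`. The forecaster thought that the electron-poor ring would react across its two ring carbons, and that the double bond of the other molecule would supply the electrons. As drawn, from left to right, this step is a Diels-Alder reaction of an azine with an alkene. Partner A is `C[c:3]1[n:1][n:10][cH:11][n:7][n:2]1`, which bears N1, N2, C3, N7, N10 and C11, and partner B is `[CH2:6]=[CH:4]NC(C)=O`, which bears C4 and C6.

Now read the structures slowly, as you would with nothing but a pencil. Partner A is a six-membered ring of four nitrogens and two carbons. C3 carries a methyl group, C11 carries a hydrogen, and each is joined to two ring nitrogens. Partner B carries the acetamido nitrogen on C4, and C6 is its methylene end. What has to change? C3-C4 and C11-C6 form, C4-C6 drops to a single bond, and N1-N10 and N2-N7 each rise to a double bond.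

Which of the two new bonds should be shorter at the saddle point? The forecaster reasoned that the acetamido nitrogen would give its lone pair to the double bond and make C6 the nucleophilic end. It argued that C11 should be the more electrophilic ring carbon, and that the methyl group on C3 would donate electron density. The forecaster expected the pairing of C6 with C11 to give the shorter, more advanced bond, and it expected C3-C4 to stay behind.

And how high should the barrier be? The forecaster reasoned that a good donor should ease the climb, but that the methyl group would push the other way by raising the orbital energies of the ring. What should the saddle point look like? The forecaster expected a strongly exothermic step, and it concluded that the transition state should resemble the separated molecules and be early.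

Now put the pencil down and open the calculation. Take the two forming bonds one at a time, and begin at the carbon with the methyl group. The optimised saddle point has a C3-C4 distance of 2.42 Å at the transition state. The forecast of 2.62 Å for C3-C4 came out 0.20 Å too long. Now turn to the carbon with the hydrogen, where the same structure shows a C11-C6 distance of 1.94 Å. The forecast of 2.12 Å for C11-C6 came out 0.18 Å too long. You have two distances at the saddle point, so where do these bonds end up? The path closes with a C3-C4 distance of 1.58 Å at the product end of the path and a C11-C6 distance of 1.55 Å.

Next, you want to know how much bonding those distances stand for. By bond order is meant the Wiberg bond order in the IAO basis, by charge the IAO charge, at B3LYP-D3(BJ)/def2-SVP. The saddle point carries C3-C4 with a bond order of 0.23 at the transition state and C11-C6 with a bond order of 0.50. The ring nitrogens have their own story, with N2-N7 with a bond order of 1.60 and N1-N10 with a bond order of 1.58. Over on partner B you find C4-C6 with a bond order of 1.41. How far along is each forming bond? C3-C4 stands at 26% of its change in bond order, and C11-C6 stands at 52% of its change in bond order. The two forming bonds have made 39% of their change in bond order on average. Along the path C11-C6 changes before C3-C4, and the step has a synchronicity of 0.66 at the transition state. The path runs in one stage. So where on the path does the saddle point stand? The blind forecast that the transition state would be early holds: the transition state is early.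

Let us turn to the frontier orbitals, which the calculation places with the HOMO of partner B at -6.3 eV at B3LYP-D3(BJ)/def2-SVP and the LUMO of partner A at -3.0 eV at B3LYP-D3(BJ)/def2-SVP. Which pairing of orbitals has the narrower gap? The gap from the HOMO of partner B to the LUMO of partner A at B3LYP-D3(BJ)/def2-SVP, 3.3 eV, is smaller than the gap from the HOMO of partner A to the LUMO of partner B at B3LYP-D3(BJ)/def2-SVP, 6.2 eV.

Energies come last. Energies are given in electronic energy at ωB97M-V/def2-TZVP//B3LYP-D3(BJ)/def2-SVP in the gas phase, unless something else is named, and a barrier is counted from the separated molecules. What does it cost to bring each partner into its saddle-point shape? The electronic distortion energy of partner A at B3LYP-D3(BJ)/def2-SVP in the gas phase, 21.3 kcal/mol, is larger than that of partner B, 10.0 kcal/mol. Now bring in the attraction between them: the 21.3 kcal/mol of electronic energy to distort partner A, the 10.0 kcal/mol of electronic energy to distort partner B and the electronic interaction energy of -22.4 kcal/mol between them add up to the barrier of 8.9 kcal/mol in electronic energy above the separated molecules at B3LYP-D3(BJ)/def2-SVP in the gas phase. Over the whole step you get a reaction energy of -22.9 kcal/mol in electronic energy between the separate, relaxed molecules of the two sides at ωB97M-V/def2-TZVP//B3LYP-D3(BJ)/def2-SVP in the gas phase. You may ask what a surrounding medium does here, and two cases will do. Going from the gas phase to the SMD (solvation model based on density) continuum model of acetonitrile at B3LYP-D3(BJ)/def2-SVP, in electronic energy, moves the barrier, counted from the separated molecules, by 0.3 kcal/mol, which counts as about the same. Going from the gas phase to the SMD (solvation model based on density) continuum model of toluene at B3LYP-D3(BJ)/def2-SVP, in electronic energy, raises the barrier, counted from the separated molecules, by 2.1 kcal/mol.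

One question remains, the one you have been waiting for: how high is the barrier across the methods? With the saddle point and the minima on both sides kept as optimised at B3LYP-D3(BJ)/def2-SVP, the barrier in electronic energy above the separated molecules in the gas phase comes to 8.9 kcal/mol at B3LYP-D3(BJ)/def2-SVP, 5.6 kcal/mol at PBE0-D3(BJ)/def2-SVP, 8.6 kcal/mol at PBE0-D3(BJ)/def2-TZVP, 12.0 kcal/mol at ωB97X-D/def2-SVP and 14.2 kcal/mol at ωB97M-V/def2-TZVP. The blind forecast of 13.0 kcal/mol for the barrier in electronic energy above the separated molecules at ωB97M-V/def2-TZVP//B3LYP-D3(BJ)/def2-SVP in the gas phase came out 1.2 kcal/mol too low, which counts as a hit.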